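`COC[SiH2:3][O:4]/[CH:8]=[CH:2]\[C:5](C)=[O:9]`

Two hydrogens and a methoxymethyl group sit on the silicon atom Si3 in the step `COC[SiH2:3][O:4]/[CH:8]=[CH:2]\[C:5](C)=[O:9]>>COC[SiH2:3][O:9]/[C:5](C)=[CH:2]\[CH:8]=[O:4]`. As drawn, from left to right, this step is a 1,5-shift of a silyl group between the two oxygens of a silyl enol ether of a 1,3-dicarbonyl compound.

What stands around the reacting atoms in the reactant? Si3 is bonded to O4, and O4 is bonded to C8. C8 bears one hydrogen and has a double bond to C2, which also bears one hydrogen. C2 is bonded to C5, and C5 bears a methyl group and has a double bond to O9. O9 has no other bond. O4 and C5 stand on the same side of the C2-C8 double bond, as drawn. The chain between the two oxygens runs from O4 through C8, C2 and C5 to O9, and the molecule holds no ring.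

Which bonds change at silicon? The O9-Si3 bond forms and the O4-Si3 bond breaks. The two hydrogens and the methoxymethyl group remain on Si3, so each silicon has the same three other partners on both sides of the step.

What changes along the chain? C5-C2 rises to a double bond, and C8-O4 rises to a double bond. O9-C5 drops to a single bond, and C2-C8 drops to a single bond. No bond to carbon forms or breaks outright: these four bonds only change their order.

What is new in the product, `COC[SiH2:3][O:9]/[C:5](C)=[CH:2]\[CH:8]=[O:4]`? O9 now bears the silyl group. C5 keeps its methyl group and has a double bond to C2. C8 is now an aldehyde carbon, with its hydrogen and a double bond to O4.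

Gas phase, electronic energies, barriers from the reactant at its lowest located minimum; the geometries come from B3LYP-D3(BJ)/def2-SVP. +0.6 kcal/mol: by so much this step's barrier moves from B3LYP-D3(BJ)/def2-SVP, 7.2 kcal/mol, to B3LYP-D3(BJ)/def2-TZVP, 7.8 kcal/mol. In its class, 49 steps computed alike, the same change comes to +0.8 kcal/mol in the median and to between +0.2 kcal/mol and +1.5 kcal/mol in eight of ten: this step lies inside that span. In eight of ten or more of these steps the class's median, added to the barrier at B3LYP-D3(BJ)/def2-SVP, gave the barrier at B3LYP-D3(BJ)/def2-TZVP to within 0.7 kcal/mol: on a next step of the class computed alike allow for that much. On this step itself 7.2 kcal/mol with the median added gives 8.0 kcal/mol, 0.2 kcal/mol from the 7.8 kcal/mol at B3LYP-D3(BJ)/def2-TZVP: within that allowance.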